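The bonds to be made and broken, by atom label, can be read from this drawing: `C/[N+:4]([CH2-:9])=[CH:1]\C#N.CC(=O)O[CH:7]=[CH2:5]>>CC(=O)O[C@@H:7]1[CH2:9][N:4](C)[C@H:1](C#N)[CH2:5]1`. As drawn, from left to right, this step is a 1,3-dipolar cycloaddition of an azomethine ylide to an alkene.

Two bonds form: C1-C5 and C9-C7. No bond breaks outright, and every atom of both molecules is still there in the product. C5-C7, the double bond of the alkene, drops to a single bond, and so does C1-N4, the double bond of the ylide. C9-N4 is drawn as a single bond on both sides of the arrow.

The ylide has its reacting ends at C1 and C9, with N4 between them. N4 bears a methyl group and a formal positive charge, and it is joined to C1 by a double bond. C9 is a methylene end with a formal negative charge on it; the ylide as a whole is neutral. C1 bears one hydrogen and the cyano group.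

The alkene partner is vinyl acetate, and its reacting atoms are C5 and C7. C5 is a bare methylene end with two hydrogens. C7 bears one hydrogen and the oxygen of the acetate group. The pairing as drawn links the cyano-bearing C1 to the methylene C5, and the methylene C9 to the oxygen-bearing C7. The transition state of this step has the endo shape.

The product is a ring of five atoms, N4, C1, C5, C7 and C9, closed by the two new bonds. In it C1 bears the cyano group, C7 bears the acetate oxygen, and N4 is a neutral nitrogen with its methyl group. C1 and C7 are drawn with a defined configuration.

Geometries from B3LYP-D3(BJ)/def2-SVP; on them electronic energies in the gas phase, barriers from the complex of the two partners. Counted from the separated molecules this step's barrier at B3LYP-D3(BJ)/def2-SVP is negative, -1.6 kcal/mol: the two first bind to a complex 7.4 kcal/mol below them, and the saddle point still lies below where they started; so the barriers here count from that complex. Keep basis-set superposition in mind: with a double-zeta basis, partners that sit close use each other's basis functions, so the complex and the saddle point both come out a few kcal/mol too low relative to the separated molecules.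

+1.5 kcal/mol: by so much this step's barrier moves from B3LYP-D3(BJ)/def2-SVP, 5.8 kcal/mol, to B3LYP-D3(BJ)/def2-TZVP, 7.3 kcal/mol. The 308 steps of its class computed alike show +1.4 kcal/mol in the median for that change, eight of ten between +0.8 kcal/mol and +1.9 kcal/mol: this step lies inside that span. The barrier at B3LYP-D3(BJ)/def2-SVP with the class's median added came within 0.6 kcal/mol of the barrier at B3LYP-D3(BJ)/def2-TZVP in eight of ten or more of these steps: allow for as much on a next step of the class. For this step too the sum came within the allowance: 7.2 kcal/mol, 0.1 kcal/mol from its barrier at B3LYP-D3(BJ)/def2-TZVP; without the median added the miss is 1.5 kcal/mol; this step is one of the 308 steps counted.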